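What has to be known before anything here can be trusted? The structures come first, and they are these: `COC(=O)C[C:4]#[N+:9][S-:7].NC(=O)[CH:1]=[CH2:5]>>COC(=O)C[C:4]1=[N:9][S:7][CH2:5][C@H:1]1C(N)=O`. At first sight the forecaster pictured a linear dipole with C4 and S7 as its two ends. That dipole should add across the double bond C1-C5.

What does the drawing itself settle? C4 carries a methylene group bearing the ester, and it is joined to N9 by a triple bond. N9 carries S7. C1 carries the amide group, and C5 is the terminal carbon of the double bond. Two bonds form, C4-C1 and S7-C5, while C4-N9 drops to a double bond and C1-C5 drops to a single bond. The drawn product holds a five-membered ring.

The step drawn here, read from left to right, is a 1,3-dipolar cycloaddition of a nitrile sulfide to an alkene. Partner A is `COC(=O)C[C:4]#[N+:9][S-:7]`, which bears C4, S7 and N9, and partner B is `[CH2:5]=[CH:1]C(N)=O`, which bears C1 and C5.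

What could be said of the barrier from the structures alone? The forecaster judged partner A to be a high-energy, weakly stabilised dipole. It judged partner B to be an activated alkene. The forecaster reasoned that the frontier-orbital gap should therefore be small, and it expected that gap to ease the climb. And the geometry of the saddle point? The forecaster expected S7-C5 to be the longer of the two forming bonds at the transition state. It also expected both bonds to stay distant from their final lengths. The forecaster reasoned that a strongly exothermic step should place the transition state early.

Each of these claims needs its own check, and the orbitals can be looked at before any energy. Which pair of frontier orbitals faces the narrower gap? The calculation places the HOMO of partner A at -5.8 eV at B3LYP-D3(BJ)/def2-SVP and the LUMO of partner A at -0.6 eV at B3LYP-D3(BJ)/def2-SVP. For partner B it places the HOMO of partner B at -6.9 eV at B3LYP-D3(BJ)/def2-SVP and the LUMO of partner B at -1.2 eV at B3LYP-D3(BJ)/def2-SVP. The gap from the HOMO of partner A to the LUMO of partner B at B3LYP-D3(BJ)/def2-SVP, 4.7 eV, is smaller than the gap from the HOMO of partner B to the LUMO of partner A at B3LYP-D3(BJ)/def2-SVP, 6.4 eV.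

How high is the climb itself? A figure means nothing until its convention is stated. Unless something else is named, an energy here is an electronic energy at ωB97M-V/def2-TZVP on geometries from B3LYP-D3(BJ)/def2-SVP in the gas phase, and a barrier is counted from the separated molecules. From the complex, the figure is an 11.6 kcal/mol barrier in electronic energy above the complex of the two partners at ωB97M-V/def2-TZVP//B3LYP-D3(BJ)/def2-SVP in the gas phase. From the separated molecules comes a 2.5 kcal/mol barrier in electronic energy above the separated molecules at M06-2X/def2-TZVP//B3LYP-D3(BJ)/def2-SVP in the gas phase. Its counterpart in the convention just stated is a 1.1 kcal/mol barrier in electronic energy above the separated molecules at ωB97M-V/def2-TZVP//B3LYP-D3(BJ)/def2-SVP in the gas phase. The blind forecast of 9.0 kcal/mol for the barrier in electronic energy above the separated molecules at ωB97M-V/def2-TZVP//B3LYP-D3(BJ)/def2-SVP in the gas phase came out 7.9 kcal/mol too high.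

What must each partner spend on changing its shape to reach that point? The electronic distortion energy of partner A at B3LYP-D3(BJ)/def2-SVP in the gas phase, 15.3 kcal/mol, is larger than that of partner B, 5.7 kcal/mol. Set against that stands an electronic interaction energy of -25.0 kcal/mol between the two distorted partners at the transition state at B3LYP-D3(BJ)/def2-SVP in the gas phase. And where does the step end, once the product has relaxed? The calculation assigns it a -57.2 kcal/mol reaction energy in electronic energy between the separate, relaxed molecules of the two sides at ωB97M-V/def2-TZVP//B3LYP-D3(BJ)/def2-SVP in the gas phase.

Now the geometry, one contact at a time. How close have the two carbons come? The optimised structure has C4-C1 measuring 2.26 Å at the transition state, with C4-C1 measuring 1.53 Å at the product end of the path. The blind forecast of 2.25 Å for C4-C1 at the transition state came out 0.01 Å too short, which counts as a hit. The same question goes to the contact at sulfur. Here the structure shows S7-C5 measuring 2.65 Å, with S7-C5 measuring 1.86 Å at the product end of the path. For this second contact, the blind forecast of 2.65 Å for S7-C5 at the transition state came out exactly right, which counts as a hit.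

Lengths of different atom pairs are awkward to compare directly, so a further measure is needed. By bond order is meant the Wiberg bond order in the IAO basis, by charge the IAO charge, at B3LYP-D3(BJ)/def2-SVP. What do the forming bonds look like on that measure? The bond order of C4-C1 at the transition state, 0.26, and that of S7-C5, 0.31, are about the same. C4-C1 stands at 26% of its change in bond order at the transition state, and S7-C5 stands at 31% of its change in bond order. The two forming bonds have made 29% of their change in bond order on average. What of the drawn triple and double bonds? In the calculation they carry a bond order of 2.21 for C4-N9 and a bond order of 1.60 for C1-C5. Has charge moved between the partners by this point? Partner A has given up 0.07 e of charge at the transition state, and partner B has taken up 0.07 e of charge at the transition state.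

One question remains, the place of this saddle point along the path. On that position, the blind forecast that the transition state would be early holds: this is an early transition state.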